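Question: for the fragmentation `N[C:5](O)([CH:3]=O)[CH3:9]>>N[C:5](O)=[CH2:9].O=[CH2:3]`, describe the step from its structures and state what each level of theory gives for its barrier and its reaction energy.

Answer. At the saddle point the reacting atoms C3, C5, C9 and H9 form a ring of four atoms. The reactant `N[C:5](O)([CH:3]=O)[CH3:9]` carries on C5 an amino group, a hydroxyl group, the formyl carbon C3 and the methyl carbon C9, and H9 is one of the hydrogens on C9. The products are `N[C:5](O)=[CH2:9]` and `O=[CH2:3]`. Reading the drawn structures, C9-H9 breaks and C5-C3 breaks, while C3-H9 forms. C5-C9 rises to a double bond. The hydrogen thus passes from the methyl carbon to the formyl carbon, and the formyl group departs as formaldehyde.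

Two questions are open. How high is the barrier of such a transfer across the ring? How does the number differ from one level to another, when the saddle point and the minima on both sides keep the geometries of a single optimisation?

The convention comes before any energy: energies are given in electronic energy at B3LYP-D3(BJ)/def2-SVP in the gas phase, unless something else is named, and a barrier is counted from the minimum at the reactant end of the path. For the geometry's own level the calculation finds a barrier of 73.7 kcal/mol in electronic energy above the minimum at the reactant end of the path at B3LYP-D3(BJ)/def2-SVP in the gas phase. The two ends of the path are separated by a reaction energy of 19.9 kcal/mol in electronic energy between the minima at the two ends of the path at B3LYP-D3(BJ)/def2-SVP in the gas phase.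

Every other level is a single point on those optimised structures. The same functional and basis set with the dispersion term left out come next, with a barrier of 73.7 kcal/mol in electronic energy above the minimum at the reactant end of the path at B3LYP/def2-SVP//B3LYP-D3(BJ)/def2-SVP in the gas phase. As for the shift, in electronic energy in the gas phase, the change from B3LYP-D3(BJ)/def2-SVP to B3LYP/def2-SVP//B3LYP-D3(BJ)/def2-SVP moves the barrier, counted from the minimum at the reactant end of the path, by 0.1 kcal/mol, which counts as about the same. The step then has a reaction energy of 18.6 kcal/mol in electronic energy between the minima at the two ends of the path at B3LYP/def2-SVP//B3LYP-D3(BJ)/def2-SVP in the gas phase.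

The next level in the series yields a barrier of 75.0 kcal/mol in electronic energy above the minimum at the reactant end of the path at M06-2X/def2-TZVP//B3LYP-D3(BJ)/def2-SVP in the gas phase. Here in electronic energy in the gas phase, the change from B3LYP-D3(BJ)/def2-SVP to M06-2X/def2-TZVP//B3LYP-D3(BJ)/def2-SVP raises the barrier, counted from the minimum at the reactant end of the path, by 1.3 kcal/mol. Its products lie at a reaction energy of 21.9 kcal/mol in electronic energy between the minima at the two ends of the path at M06-2X/def2-TZVP//B3LYP-D3(BJ)/def2-SVP in the gas phase.

The remaining level returns a barrier of 75.7 kcal/mol in electronic energy above the minimum at the reactant end of the path at ωB97M-V/def2-TZVP//B3LYP-D3(BJ)/def2-SVP in the gas phase. Against the geometry's own level, in electronic energy in the gas phase, the change from B3LYP-D3(BJ)/def2-SVP to ωB97M-V/def2-TZVP//B3LYP-D3(BJ)/def2-SVP raises the barrier, counted from the minimum at the reactant end of the path, by 2.0 kcal/mol. For the fragmentation as a whole this last single point has a reaction energy of 22.7 kcal/mol in electronic energy between the minima at the two ends of the path at ωB97M-V/def2-TZVP//B3LYP-D3(BJ)/def2-SVP in the gas phase.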